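As drawn, `CC(=O)c1ccc([S@@:7](=O)[O:2][CH2:1][CH:9]=[CH2:8])cc1>>CC(=O)c1ccc([S@:7](=O)([CH2:8][CH:9]=[CH2:1])=[O:2])cc1` places an aryl ring and two oxygen atoms on S7, and an allyl chain on O2. As drawn, from left to right, this step is a [2,3] rearrangement of an allyl sulfinate to an allyl sulfone.

The reactant, `[CH2:8]=[CH:9][CH2:1][O:2][S@:7](=O)c1ccc(C(C)=O)cc1`, is a sulfinate. Its sulfur S7 bears three atoms: a ring carbon, a doubly bonded oxygen and the singly bonded O2. The ring carries an acetyl group para to sulfur. O2 links S7 to C1, a methylene carbon, and C1 is joined to C9, a carbon bearing one hydrogen. C9 is double-bonded to C8, a methylene end. S7, O2, C1, C9 and C8 are therefore a chain of five atoms, with sulfur at one end and the alkene terminus at the other. The drawing of the reactant marks a configuration at S7; that of the product marks none.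

The product, `[CH2:1]=[CH:9][CH2:8][S:7](=O)(=[O:2])c1ccc(C(C)=O)cc1`, is a sulfone. Its sulfur S7 bears four atoms: the ring carbon, two doubly bonded oxygens and C8. The new bond is C8-S7, joining the two ends of the chain. C1-O2 is lost, and O2 is now a terminal oxygen on sulfur. O2-S7 rises to a double bond. C8-C9 drops to a single bond, and C8 is now a methylene carbon between S7 and C9. C9-C1 rises to a double bond, and C1 is now the methylene end of the alkene.

Both levels are run on one set of geometries, from B3LYP-D3(BJ)/def2-SVP; electronic energies in the gas phase are used throughout; by reaction energy is meant the difference between the reactant and the product, each at its lowest located minimum. For this step the calculation gives a reaction energy of 0.9 kcal/mol at B3LYP-D3(BJ)/def2-SVP and of -12.8 kcal/mol at B3LYP-D3(BJ)/def2-TZVP, a shift of -13.7 kcal/mol; the reaction energy's sign turns between the two levels. For this class (97 counted steps), the same change of level shifts the reaction energy by -14.5 kcal/mol in the median, by -15.4 kcal/mol to -13.2 kcal/mol in eight of ten; this step, one of those counted, lies inside that span. Given a further step of the class, the class's rule gives its reaction energy at B3LYP-D3(BJ)/def2-TZVP as the one at B3LYP-D3(BJ)/def2-SVP less 14.5 kcal/mol, usually to within 1.3 kcal/mol, that span's farthest reach from its median; it is the shift's spread that the margin measures: how near either level comes to the true value is another matter. For this step the rule yields 0.9 kcal/mol less 14.5 kcal/mol, that is -13.6 kcal/mol, against -12.8 kcal/mol at B3LYP-D3(BJ)/def2-TZVP, 0.8 kcal/mol away, inside the margin.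

How often such an estimate holds was counted on some computed cases of the class; for further cases it may hold less often.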